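Could you walk me along the path by which this molecule gives off methane?

Gladly; let us begin with the drawing. The reaction is `C[CH:7](O)[NH:6][NH:9][CH3:1]>>[H]/[N:9]=[NH+:6]\[C-:7](C)O.[CH4:1]`. Take the reactant `[CH3:1][NH:9][NH:6][CH:7](C)O` and follow its backbone: the methyl carbon C1 sits on N9, N9 is joined to N6, and N6 is joined to C7. C7 carries three other substituents: a second methyl group, a hydroxyl group and the hydrogen H7. Each nitrogen also bears one hydrogen of its own.

On the right-hand side stand two species. One is `[CH4:1]`, methane, which holds C1 and H7. The other is `[H]/[N:9]=[NH+:6]\[C-:7](C)O`, in which C7 still has its methyl and hydroxyl groups and both nitrogens keep their hydrogens. It is drawn with a formal positive charge on N6, a formal negative charge on C7 and a double bond between the two nitrogens.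

Now read off which bonds must change. C1-H7 forms, C7-H7 breaks and C1-N9 breaks. H7 sits on C7 at one end of the backbone and C1 sits at the other end, so the hydrogen that ends up on C1 starts out at the opposite end of the chain.

Two conventions come next, for every number from here on. The level is B3LYP-D3(BJ)/def2-SVP in the gas phase and the energies are given in electronic energy, unless something else is named; a barrier is counted from the minimum at the reactant end of the path. By bond order is meant the Wiberg bond order in the IAO basis, by charge the IAO charge.

Now take the path itself, and look at H7 with its two carbons C7 and C1, and at C1 with N9: at 5% of the stretch of the path in which the bonds change the electronic energy at B3LYP-D3(BJ)/def2-SVP in the gas phase is 35.2 kcal/mol above the minimum at the reactant end of the path, with C1-H7 at 2.04 Å (bond order 0.03), C7-H7 at 1.09 Å (0.90), C1-N9 at 1.87 Å (0.89). The path has a single stage.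

Where does the transition state lie? The transition state lies at 64% of the stretch of the path in which the bonds change, and judged by how far the bond changes have come, the transition state is central.

How high does it stand? The climb there comes out as a 68.7 kcal/mol barrier in electronic energy above the minimum at the reactant end of the path at B3LYP-D3(BJ)/def2-SVP in the gas phase, beside a 76.7 kcal/mol barrier in electronic energy above the minimum at the reactant end of the path at ωB97M-V/def2-TZVP//B3LYP-D3(BJ)/def2-SVP in the gas phase.

What do C1-H7, C7-H7 and C1-N9 look like at that saddle point? At 64% of the stretch of the path in which the bonds change the electronic energy at B3LYP-D3(BJ)/def2-SVP in the gas phase is 68.7 kcal/mol above the minimum at the reactant end of the path, with C1-H7 at 1.52 Å (bond order 0.39), C7-H7 at 1.29 Å (0.56), C1-N9 at 2.41 Å (0.41).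

How do C1-N9 and C7-H7 stand against each other there? C1-N9 is further along than C7-H7 at the transition state.

Turn once more to H7 and its two carbons, and to N9 with C1: at 98% of the stretch of the path in which the bonds change the electronic energy at B3LYP-D3(BJ)/def2-SVP in the gas phase is 41.9 kcal/mol above the minimum at the reactant end of the path, with C1-H7 at 1.09 Å (bond order 0.92), C7-H7 at 1.87 Å (0.06), C1-N9 at 2.63 Å (0.04). At 98% of that stretch the path is not yet at its end: the energy there lies 18.8 kcal/mol above the minimum at the product end of the path. The step has a reaction energy in electronic energy between the minima at the two ends of the path at B3LYP-D3(BJ)/def2-SVP in the gas phase that comes to 23.1 kcal/mol.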